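Start with what sits on and next to the reacting carbons in `O=c1o[cH:8][cH:6][cH:5][cH:3]1.C[C:4](C1CC1)=[CH2:1]>>C[C@:4]1(C2CC2)[C@H:8]2OC(=O)[C@H:3]([CH:5]=[CH:6]2)[CH2:1]1`. As drawn, from left to right, this step is a Diels-Alder reaction of a 2-pyrone with an alkene.

The pyrone is a six-membered ring of five carbons and one oxygen, with a carbonyl group on one of the carbons. C8 is bonded to the ring oxygen and C3 to the carbonyl carbon, and each of these two carries one hydrogen. C5 and C6 lie between them, with one hydrogen apiece. The alkene has its double bond between C1 and C4. C1 is a methylene end with two hydrogens, while C4 carries a methyl group and a cyclopropyl group.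

On the product side, two bonds are new: C3-C1 and C8-C4. C1-C4 drops to a single bond. In the old pyrone ring, C3-C5 drops to a single bond, C6-C8 drops to a single bond, and C5-C6 rises to a double bond. The product is a bridged bicycle with C3 and C8 as its bridgeheads. Three two-atom bridges link them: the ester link, C5-C6 and C1-C4. C4 now has four carbon neighbours, and C8 has oxygen, hydrogen and two carbons. The product is drawn with defined stereocentres at C3, C4 and C8.

The two levels differ in how the energy is computed, not in the structures: the geometries are those of B3LYP-D3(BJ)/def2-SVP; all energies are electronic energies in the gas phase; by reaction energy is meant the difference between the separate, relaxed molecules of the two sides. The reaction energy of this step is -25.2 kcal/mol at M06-2X/def2-TZVP, -28.9 kcal/mol at ωB97M-V/def2-TZVP: the reaction energy shifts by -3.7 kcal/mol. Among the 317 steps counted for this class, the shift has a median of -4.1 kcal/mol, eight of ten from -4.7 kcal/mol to -3.5 kcal/mol; this step, one of those counted, lies inside that span. On a further step of the class, take 4.1 kcal/mol off the value at M06-2X/def2-TZVP, and the result estimates that step's reaction energy at ωB97M-V/def2-TZVP, usually to within 0.6 kcal/mol, that span's farthest reach from its median; that margin is on the change of level alone. This step by the rule: -25.2 kcal/mol less 4.1 kcal/mol comes to -29.3 kcal/mol, against -28.9 kcal/mol at ωB97M-V/def2-TZVP; the two values lie 0.4 kcal/mol apart, inside the margin.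

How often such an estimate holds was counted on some computed cases of the class; for further cases it may hold less often.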